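Two bonds have to be made in `[CH:1]#[N+:4][NH-:3].Cc1ccc([C:7]#[C:6]C)cc1>>Cc1ccc(-[c:7]2[cH:1][n:4][nH:3][c:6]2C)cc1`: C1-C7 and N3-C6. No bond is drawn as breaking. C1-N4 and C7-C6 are triple bonds on the left of the arrow and ring bonds on the right. On the left stand two molecules. One is a chain of three heavy atoms: C1 carries one hydrogen and is tied to N4 by a triple bond, N4 carries the formal plus charge, and N3 carries a hydrogen and the formal minus charge. The other is an alkyne: C7 bears a benzene ring with a methyl group opposite, and C6 bears a methyl group. The new bonds join the two ends of the chain to the two alkyne carbons: C1 to the ring-bearing C7, N3 to the methyl-bearing C6. The product has a five-membered ring of three carbons and two nitrogens, and it shows no formal charges. The step drawn here, read from left to right, is a 1,3-dipolar cycloaddition of a nitrile imine to an alkyne.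

Two conventions hold from here on. For the bonds, by bond order is meant the Wiberg bond order in the IAO basis, by charge the IAO charge. For the climb, unless something else is named, barriers are counted from the complex of the two partners and given in electronic energy, in the gas phase, at B3LYP-D3(BJ)/def2-SVP.

How far apart are C1 and C7, and N3 and C6, near the start of the stretch? At 1% of the stretch of the path in which the bonds change, the electronic energy at B3LYP-D3(BJ)/def2-SVP in the gas phase is 11.9 kcal/mol above the complex of the two partners, with C1-C7 at 2.58 Å (bond order 0.07), N3-C6 at 2.64 Å (0.06).

Where on the path does the transition state lie? The transition state is reached at 21% of the stretch of the path in which the bonds change.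

Is that transition state early or late? Early or late is judged here by the bond orders: on average the two forming bonds have come 16% of their way at the transition state (early under 40%, late over 60%), which makes it early; the place on the way, in per cent of the stretch, is a second measure. The path has a single stage.

How high does the transition state stand? The calculation finds a barrier of 15.3 kcal/mol in electronic energy above the complex of the two partners at B3LYP-D3(BJ)/def2-SVP in the gas phase. Beside it stands a barrier of 16.1 kcal/mol in electronic energy above the complex of the two partners at ωB97M-V/def2-TZVP//B3LYP-D3(BJ)/def2-SVP in the gas phase.

What do C1-C7 and N3-C6 look like at the middle of the stretch? At 50% of the stretch of the path in which the bonds change, the electronic energy at B3LYP-D3(BJ)/def2-SVP in the gas phase is 1.4 kcal/mol below the complex of the two partners, with C1-C7 at 1.89 Å (bond order 0.70), N3-C6 at 2.15 Å (0.55).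

And where have C1 and C7, and N3 and C6, arrived close to the far end of the stretch? At 98% of that stretch the energy is -79.9 kcal/mol, with C1-C7 at 1.47 Å (bond order 1.22), N3-C6 at 1.47 Å (1.16). The path goes on beyond the point at 98% of that stretch: the energy there is still 20.0 kcal/mol above the minimum at the product end of the path. The step comes with a reaction energy that comes to -99.9 kcal/mol in electronic energy between the minima at the two ends of the path at B3LYP-D3(BJ)/def2-SVP in the gas phase.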